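Read the groups off the drawing first: `C/[N:5]=[C:8](\CC#N)[O:1][c:6]1ccccc1>>C[N:5]([C:8](CC#N)=[O:1])[c:6]1ccccc1`. As drawn, from left to right, this step is a Chapman rearrangement.

Four atoms carry the change, and in the reactant they form a chain: C6, O1, C8, N5. At one end of the chain stands N5, a nitrogen with a methyl group and a double bond to C8. C8 holds N5, O1 and a cyanomethyl arm, which is a methylene group with the cyano group at its end. Neither the methylene carbon nor the cyano group carries a label, and the arm stands on C8 on each side of the arrow. O1 is the link between C8 and the aromatic ring, with a single bond to each. C6 is the ring carbon joined to O1. The phenyl ring has six carbons as drawn, and the other five each carry a hydrogen, with no further substituent on the ring. No formal charge is drawn on any atom, and one molecule stands on each side of the arrow.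

Both heteroatoms, N5 and O1, are bonded to C8 in the reactant and in the product. Four bonds change between these atoms. C6-O1 breaks and C6-N5 forms, so the phenyl ring is bonded to N5 on the right of the arrow. O1-C8 rises to a double bond, and C8-N5 drops to a single bond.

The product, `C[N:5]([C:8](=[O:1])CC#N)[c:6]1ccccc1`, is a tertiary amide. New in it are the carbonyl group at C8, with O1 as its oxygen, and a nitrogen N5 that bears the methyl group, the phenyl ring and C8.

Both barriers count from the reactant at its lowest located minimum, at B3LYP-D3(BJ)/def2-SVP in the gas phase, with geometries and harmonic frequencies of that level; in this class one molecule passes through the saddle point. Zero-point energy is what a molecule's vibrations keep at absolute zero; a barrier takes in its change from starting point to saddle point. A correction of -1.9 kcal/mol leads from 42.5 kcal/mol in electronic energy to 40.6 kcal/mol with zero-point energy. Over 127 counted reactions of the class: a median of -1.7 kcal/mol, -1.9 kcal/mol to -1.4 kcal/mol for four in five. For a further reaction of the class: its electronic barrier less 1.7 kcal/mol, margin 0.3 kcal/mol: enough in at least four of five counted reactions. What the median correction gives here, 40.8 kcal/mol, misses the computed 40.6 kcal/mol by 0.2 kcal/mol: inside the margin.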